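Let's start with what we can read off the board. Here is the benzyl member, `Br[C:3]([CH:4]=[CH2:1])=[CH2:8].c1ccc(CC[CH:6]=[O:9])cc1>>Br[C:3]1=[CH:4][CH2:1][O:9][C@H:6](CCc2ccccc2)[CH2:8]1`, and here is the 4-nitrophenyl member, `Br[C:3]([CH:4]=[CH2:1])=[CH2:8].O=[N+]([O-])c1ccc(C[CH:6]=[O:9])cc1>>O=[N+]([O-])c1ccc(C[C@@H:6]2[CH2:8][C:3](Br)=[CH:4][CH2:1][O:9]2)cc1`. Both use the same bromodiene, `[CH2:1]=[CH:4][C:3](=[CH2:8])Br`. Bromine sits on C3, and the diene ends are C1 and C8. The aldehyde carbon is C6 and its oxygen is O9. Two bonds form, C8-C6 and C1-O9, and they close a ring of six atoms: C1, C4, C3, C8, C6 and O9. C6-O9, C8-C3 and C4-C1 drop to single bonds, and C3-C4 rises to a double bond.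

The one change sits on the aldehyde. In the benzyl member C6 carries a chain of two methylenes ending in a phenyl ring. In the 4-nitrophenyl member C6 carries one methylene, and that methylene bears a 4-nitrophenyl ring. Both members have a methylene on C6, and the change begins at the atom beyond it.

The forecaster reasoned that a pull of electron density away from C6 and O9 should lower the barrier. The forecaster expected the nitro-bearing ring to reach C6 through its one methylene and make that carbon a stronger electrophile. The forecaster judged the two methylenes of the benzyl member to be a plain alkyl chain that might feed the carbonyl slightly. It concluded that the 4-nitrophenyl member would have the lower barrier, and it guessed a figure for the gap.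

Here the level is ωB97M-V/def2-TZVP//B3LYP-D3(BJ)/def2-SVP in the gas phase, energies are told in electronic energy and a barrier is measured from the separated molecules, save where something else is named. Direction of the change: the blind forecast that the 4-nitrophenyl member would have the lower barrier holds: the barrier in electronic energy above the separated molecules at ωB97M-V/def2-TZVP//B3LYP-D3(BJ)/def2-SVP in the gas phase for the benzyl member, 25.2 kcal/mol, is higher than that for the 4-nitrophenyl member, 24.0 kcal/mol. The blind forecast of 1.5 kcal/mol for the gap by which the 4-nitrophenyl member would lie below the other, both barriers taken in electronic energy above the separated molecules at ωB97M-V/def2-TZVP//B3LYP-D3(BJ)/def2-SVP in the gas phase, came out 0.3 kcal/mol too large, which counts as a hit. Read from one member to the other, the barrier in electronic energy above the separated molecules at ωB97M-V/def2-TZVP//B3LYP-D3(BJ)/def2-SVP in the gas phase of the 4-nitrophenyl member lies 1.2 kcal/mol below that of the benzyl member.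

Now we turn to the endo transition state of each member and take its bonds one at a time. Charges are IAO charges and bond orders are Wiberg bond orders in the IAO basis, at B3LYP-D3(BJ)/def2-SVP. The changed group stands next to C6. We begin with C8-C6, the new carbon-carbon bond at that atom, and with the charges on the four atoms that make the new bonds. The two members are about the same in the share of its change in bond order that C8-C6 has made, the charge on C8, the charge on C1, the charge on C6 and the charge on O9, all at the transition state.

Our attention goes to the carbon-oxygen bond next. On this bond, C1-O9 has covered 38% of the way to its product bond order at the transition state of the benzyl member, while C1-O9 has covered 33% of the way to its product bond order at the transition state of the 4-nitrophenyl member. Within the 4-nitrophenyl member we can also compare its two new bonds: at the transition state of the 4-nitrophenyl member, C1-O9 is less advanced than C8-C6. Stepping back to the place of the saddle point along the path, the transition state is central in both members.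

Where does the step end? The reaction energy in electronic energy between the separate, relaxed molecules of the two sides at ωB97M-V/def2-TZVP//B3LYP-D3(BJ)/def2-SVP in the gas phase for the benzyl member, -30.0 kcal/mol, and that for the 4-nitrophenyl member, -29.1 kcal/mol, are about the same. One more pair of barriers belongs on the board: the barrier in electronic energy above the separated molecules at B3LYP-D3(BJ)/def2-SVP in the gas phase for the 4-nitrophenyl member, 16.8 kcal/mol, is lower than that for the benzyl member, 19.3 kcal/mol.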